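A: In `C[N+:3](C)(C)[N-:2][C:7](=[O:9])[c:1]1cccc(Br)c1>>C[N:3](C)C.Brc1ccc[c:1]([N:2]=[C:7]=[O:9])c1`, which comes first at N2: the loss of N3 or the arrival of C1?

B: Name the step before we answer that.

A: As drawn, from left to right, this step is a Curtius-type rearrangement of an N-acyl aminimide, the carbon group passing from the acyl carbon to nitrogen as the tertiary amine leaves.

B: Walk me through the atoms as drawn.

A: N3 carries three methyl groups and a formal positive charge. N2, bonded to it, carries a formal negative charge and sits on the carbonyl carbon C7. C7 also holds O9 and the ring carbon C1, and the ring has a bromine meta to C1.

B: And the bonds that must change?

A: C1-N2 forms, C1-C7 and N2-N3 break, and C7-N2 rises to a double bond. C1 trades C7 for N2, and N2 trades N3 for C1.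

B: That makes two breaking bonds and one forming. Is there an intermediate with the amine gone and the ring still on C7, or do all three change at one saddle point?

A: The path runs in one stage.

B: What does that saddle point look like?

A: The optimised structure has lengths of 1.88 Å for C1-N2 and 1.66 Å for C1-C7 and 2.17 Å for N2-N3 at the transition state.

B: Starting from what?

A: The reactant has an N2-N3 distance of 1.46 Å at the reactant end of the path and a C1-C7 distance of 1.51 Å. The new bond ends with a C1-N2 distance of 1.39 Å at the product end of the path.

B: How far has each bond come?

A: By bond order is meant the Wiberg bond order in the IAO basis, by charge the IAO charge, at B3LYP-D3(BJ)/def2-SVP. N2-N3 has covered 73% of the way to its product bond order at the transition state. C1-N2 has covered 36% of the way to its product bond order, and C1-C7 has covered 39% of the way to its product bond order.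

B: Back to the opening question, then: does the amine start leaving ahead of the ring's arrival?

A: Along the path C1-N2 lags behind N2-N3, and along the path N2-N3 changes before C1-C7. Looking at the saddle point itself, the bond order of N2-N3 at the transition state, 0.26, is smaller than that of C1-C7, 0.60.

B: Where does that place the transition state between the two ends?

A: This is a central transition state, and on average the three forming and breaking bonds stand at 49% of their change in bond order at the transition state. The calculation assigns it a synchronicity of 0.76 at the transition state.

B: What happens to the charge on the departing nitrogen?

A: The calculation has a charge of 0.17 e on N3 at the reactant end of the path and a charge of -0.11 e on N3 at the transition state. For the nitrogen that stays, the pair is a charge of -0.47 e on N2 at the reactant end of the path and a charge of -0.32 e on N2 at the transition state.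

B: How high is the pass?

A: What follows is electronic energy at ωB97M-V/def2-TZVP on geometries from B3LYP-D3(BJ)/def2-SVP in the gas phase, with each barrier counted from the minimum at the reactant end of the path, wherever nothing else is named. The step needs a 39.9 kcal/mol barrier in electronic energy above the minimum at the reactant end of the path at ωB97M-V/def2-TZVP//B3LYP-D3(BJ)/def2-SVP in the gas phase.

B: And where does it end, with the amine and the isocyanate apart?

A: The path closes with a reaction energy of -22.1 kcal/mol in electronic energy between the minima at the two ends of the path at ωB97M-V/def2-TZVP//B3LYP-D3(BJ)/def2-SVP in the gas phase.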